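Read from the structures as drawn, the two reactants are `CC[N+:5](=[CH2:7])[O-:6]` and `CO[C:3]#[CH:1]`. In the former, N5 carries a formal positive charge, an ethyl group, the negatively charged O6 and a double bond to the unsubstituted methylene carbon C7. In the latter, the triple bond joins C1, which bears only a hydrogen, to C3, which bears a methoxy group. The product `CC[N:5]1[CH2:7][CH:1]=[C:3](OC)[O:6]1` contains a ring of five atoms in which C7 is joined to C1 and O6 to C3, so the methoxy group ends up on the ring carbon next to the ring oxygen. Two bonds form: C7-C1 is a new bond, and O6-C3 is a new bond as well. Within the partners, C7-N5 drops to a single bond, and the triple bond between the two alkyne carbons is drawn as a double bond in the product. At the saddle point the reacting atoms form a ring of five atoms.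

The geometries of the saddle point and of the minima on both sides were optimised at B3LYP-D3(BJ)/def2-SVP, and every other level treated below is a single point on those geometries. Two questions are open. How high is the barrier at each of the levels? How far does each number lie from that of the geometry's own level?

As to convention, the level is B3LYP-D3(BJ)/def2-SVP in the gas phase and the energies are given in electronic energy, unless something else is named; a barrier is counted from the separated molecules. For the geometry's own level the calculation yields a barrier in electronic energy above the separated molecules at B3LYP-D3(BJ)/def2-SVP in the gas phase that comes to 5.9 kcal/mol. With the dispersion term left out, the same step has a barrier in electronic energy above the separated molecules at B3LYP/def2-SVP//B3LYP-D3(BJ)/def2-SVP in the gas phase that comes to 12.3 kcal/mol. On the part played by that term, at B3LYP-D3(BJ)/def2-SVP, in electronic energy, the D3(BJ) dispersion term lowers the barrier, counted from the separated molecules, by 6.4 kcal/mol. Turning to the other basis sets, one of them leads to a barrier in electronic energy above the separated molecules at B3LYP-D3(BJ)/6-31G(d)//B3LYP-D3(BJ)/def2-SVP in the gas phase that comes to 5.2 kcal/mol. The other leads to a barrier in electronic energy above the separated molecules at B3LYP-D3(BJ)/def2-TZVP//B3LYP-D3(BJ)/def2-SVP in the gas phase that comes to 10.8 kcal/mol. With the remaining functional, the computed result is a barrier in electronic energy above the separated molecules at ωB97X-D/def2-SVP//B3LYP-D3(BJ)/def2-SVP in the gas phase that comes to 8.8 kcal/mol.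

The reaction energies are taken in the same order. The geometry's own level has a reaction energy in electronic energy between the separate, relaxed molecules of the two sides at B3LYP-D3(BJ)/def2-SVP in the gas phase that comes to -59.2 kcal/mol. Next comes a reaction energy in electronic energy between the separate, relaxed molecules of the two sides at B3LYP/def2-SVP//B3LYP-D3(BJ)/def2-SVP in the gas phase that comes to -54.0 kcal/mol. The two further basis sets provide a reaction energy in electronic energy between the separate, relaxed molecules of the two sides at B3LYP-D3(BJ)/6-31G(d)//B3LYP-D3(BJ)/def2-SVP in the gas phase that comes to -62.0 kcal/mol and a reaction energy in electronic energy between the separate, relaxed molecules of the two sides at B3LYP-D3(BJ)/def2-TZVP//B3LYP-D3(BJ)/def2-SVP in the gas phase that comes to -52.4 kcal/mol. The final entry is a reaction energy in electronic energy between the separate, relaxed molecules of the two sides at ωB97X-D/def2-SVP//B3LYP-D3(BJ)/def2-SVP in the gas phase that comes to -65.1 kcal/mol.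

The shifts of the barrier remain. Set against B3LYP-D3(BJ)/def2-SVP, B3LYP-D3(BJ)/6-31G(d)//B3LYP-D3(BJ)/def2-SVP moves the barrier, counted from the separated molecules, by 0.7 kcal/mol, which counts as about the same, both in electronic energy in the gas phase. Set against B3LYP-D3(BJ)/def2-SVP, B3LYP-D3(BJ)/def2-TZVP//B3LYP-D3(BJ)/def2-SVP raises the barrier, counted from the separated molecules, by 4.8 kcal/mol, both in electronic energy in the gas phase. Set against B3LYP-D3(BJ)/def2-SVP, ωB97X-D/def2-SVP//B3LYP-D3(BJ)/def2-SVP raises the barrier, counted from the separated molecules, by 2.8 kcal/mol, both in electronic energy in the gas phase.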